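How high is the barrier between these two small molecules and the bicycle they make? Here is the step as drawn: `O=C1CC/[N+:3](=[CH:4]\C2CCC2)[N-:6]1.[CH2:9]=[O:1]>>O=C1CC[N:3]2[C@H:4](C3CCC3)[O:1][CH2:9][N:6]12`. As drawn, from left to right, this step is a 1,3-dipolar cycloaddition of an azomethine imine to a carbonyl group. Partner A is `O=C1CC/[N+:3](=[CH:4]\C2CCC2)[N-:6]1`, which bears N3, C4 and N6, and partner B is `[CH2:9]=[O:1]`, which bears O1 and C9.

Start with what you can read off the drawing. What does partner A look like? It holds a five-membered ring with N3 and N6 side by side, and a ring carbonyl group sits on N6. N3 carries a formal plus charge and N6 a formal minus charge. Outside the ring, N3 is double bonded to C4, and C4 bears a cyclobutyl group. And partner B? It is one carbon-oxygen double bond, O1 to C9, and C9 carries two hydrogens and nothing else.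

Now look at the product, which has two five-membered rings sharing a nitrogen-nitrogen bond. Which bonds must change to get there? C4-O1 forms and N6-C9 forms. In the same step, C4-N3 drops to a single bond, and O1-C9 drops to a single bond.

The charges are IAO charges and the bond orders are of Wiberg's kind, in the IAO basis, at B3LYP-D3(BJ)/def2-SVP. So what do you ask next? You ask how far each new bond has come at the transition state, and which way the charge moves.

Take the distances. The saddle point shows C4-O1 at 2.09 Å and N6-C9 at 1.85 Å at the transition state. For comparison, the finished bicycle has a C4-O1 distance of 1.43 Å at the product end of the path and an N6-C9 distance of 1.46 Å. What do the bond orders say? The bond order of N6-C9 at the transition state, 0.54, is larger than that of C4-O1, 0.28. C4-O1 has made 27% of its change in bond order at the transition state, and N6-C9 has made 50% of its change in bond order. The pair shows a synchronicity of 0.70 at the transition state.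

What about the two drawn double bonds at this point? The optimised structure has a C4-N3 bond order of 1.45 at the transition state and an O1-C9 bond order of 1.42.

Which partner gives electrons? Partner A has given up 0.25 e of charge at the transition state, and partner B has taken up 0.25 e of charge at the transition state. You can follow this on a single atom: the calculation has -0.42 e on O1 at the reactant end of the path, and then -0.54 e on O1 at the transition state.

Where, then, does this structure lie between the two ends? The two forming bonds have made 39% of their change in bond order on average, and the transition state is early. The path runs in one stage.

Now back to the opening question. Energies are given in free energy (harmonic, 1 atm) at ωB97M-V/def2-TZVP//B3LYP-D3(BJ)/def2-SVP in the gas phase and a barrier is counted from the separated molecules, unless something else is named. The calculation gives a barrier that comes to 12.5 kcal/mol in free energy (harmonic, 1 atm) above the separated molecules at ωB97M-V/def2-TZVP//B3LYP-D3(BJ)/def2-SVP in the gas phase. And where does the step end? It ends with a reaction energy that comes to -15.4 kcal/mol in free energy (harmonic, 1 atm) between the separate, relaxed molecules of the two sides at ωB97M-V/def2-TZVP//B3LYP-D3(BJ)/def2-SVP in the gas phase.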